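How high is the barrier when this silyl-substituted ring meets this carbonyl partner, and how far does the number depend on the level of theory?

Start with what stands on the reacting atoms. In `C[Si](C)(C)[c:3]1[cH:5][cH:2]o[cH:7]1` the five-membered ring holds one oxygen, and C7 and C2 are the two carbons bonded to it; each carries a hydrogen. The trimethylsilyl group sits on C3, right beside C7, while C5 lies between C3 and C2. In `FC(F)[CH:1]=[O:8]` the carbonyl carbon C1 bears a hydrogen and the difluoromethyl group. The whole step is drawn as `C[Si](C)(C)[c:3]1[cH:5][cH:2]o[cH:7]1.FC(F)[CH:1]=[O:8]>>C[Si](C)(C)[C:3]1=[CH:5][C@@H:2]2O[C@H:7]1[C@H:1](C(F)F)[O:8]2`. Two new bonds form, C7-C1 and C2-O8. C3-C5 gains double-bond character, and C1-O8 drops to a single bond. The step drawn here, read from left to right, is a hetero-Diels-Alder reaction of a diene with a heterodienophile.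

The saddle point and the minima on both sides were optimised at B3LYP-D3(BJ)/def2-SVP, and the saddle point is endo, with the reacting atoms in a ring of six atoms. Every other level here is a single point on those structures. What does each level give for the barrier and the reaction energy, and what shift does it bring?

Unless something else is named, barriers are counted from the separated molecules and given in electronic energy, in the gas phase, at B3LYP-D3(BJ)/def2-SVP. The calculation gives a barrier of 12.6 kcal/mol above the separated molecules, in electronic energy at B3LYP-D3(BJ)/def2-SVP in the gas phase, with a reaction energy of -3.4 kcal/mol between the separate, relaxed molecules of the two sides, in electronic energy at B3LYP-D3(BJ)/def2-SVP in the gas phase.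

What does a change of basis set alone give? Here we have a barrier of 11.0 kcal/mol above the separated molecules, in electronic energy at B3LYP-D3(BJ)/6-31G(d)//B3LYP-D3(BJ)/def2-SVP in the gas phase, with a reaction energy of -5.8 kcal/mol between the separate, relaxed molecules of the two sides, in electronic energy at B3LYP-D3(BJ)/6-31G(d)//B3LYP-D3(BJ)/def2-SVP in the gas phase. Going from B3LYP-D3(BJ)/def2-SVP to B3LYP-D3(BJ)/6-31G(d)//B3LYP-D3(BJ)/def2-SVP, in electronic energy in the gas phase, lowers the barrier, counted from the separated molecules, by 1.6 kcal/mol.

The next level shares that basis set. It comes to a barrier of 19.5 kcal/mol above the separated molecules, in electronic energy at B3LYP/6-31G(d)//B3LYP-D3(BJ)/def2-SVP in the gas phase, with a reaction energy of 2.4 kcal/mol between the separate, relaxed molecules of the two sides, in electronic energy at B3LYP/6-31G(d)//B3LYP-D3(BJ)/def2-SVP in the gas phase. Going from B3LYP-D3(BJ)/def2-SVP to B3LYP/6-31G(d)//B3LYP-D3(BJ)/def2-SVP, in electronic energy in the gas phase, raises the barrier, counted from the separated molecules, by 6.9 kcal/mol.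

Now take ωB97X-D/def2-SVP, which shares its basis set with the geometry's level. This single point yields a barrier of 14.5 kcal/mol above the separated molecules, in electronic energy at ωB97X-D/def2-SVP//B3LYP-D3(BJ)/def2-SVP in the gas phase, with a reaction energy of -7.1 kcal/mol between the separate, relaxed molecules of the two sides, in electronic energy at ωB97X-D/def2-SVP//B3LYP-D3(BJ)/def2-SVP in the gas phase. Going from B3LYP-D3(BJ)/def2-SVP to ωB97X-D/def2-SVP//B3LYP-D3(BJ)/def2-SVP, in electronic energy in the gas phase, raises the barrier, counted from the separated molecules, by 1.9 kcal/mol.

What about a different basis set for that same functional? The answer is a barrier of 16.8 kcal/mol above the separated molecules, in electronic energy at ωB97X-D/6-311+G(d,p)//B3LYP-D3(BJ)/def2-SVP in the gas phase, with a reaction energy of -3.7 kcal/mol between the separate, relaxed molecules of the two sides, in electronic energy at ωB97X-D/6-311+G(d,p)//B3LYP-D3(BJ)/def2-SVP in the gas phase. Going from B3LYP-D3(BJ)/def2-SVP to ωB97X-D/6-311+G(d,p)//B3LYP-D3(BJ)/def2-SVP, in electronic energy in the gas phase, raises the barrier, counted from the separated molecules, by 4.2 kcal/mol.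

One level remains, ωB97M-V/def2-TZVP. For this saddle point we get a barrier of 16.3 kcal/mol above the separated molecules, in electronic energy at ωB97M-V/def2-TZVP//B3LYP-D3(BJ)/def2-SVP in the gas phase, with a reaction energy of -5.5 kcal/mol between the separate, relaxed molecules of the two sides, in electronic energy at ωB97M-V/def2-TZVP//B3LYP-D3(BJ)/def2-SVP in the gas phase. Going from B3LYP-D3(BJ)/def2-SVP to ωB97M-V/def2-TZVP//B3LYP-D3(BJ)/def2-SVP, in electronic energy in the gas phase, raises the barrier, counted from the separated molecules, by 3.7 kcal/mol.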